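`C[C:7](C)([C:9]#[CH:6])[O:2][S@:8](=O)C1CC1`

C6-S8 has to form in `C[C:7](C)([C:9]#[CH:6])[O:2][S@:8](=O)C1CC1>>C[C:7](C)=[C:9]=[CH:6][S@@:8](=O)(C1CC1)=[O:2]`. C7-O2 has to break in the same step. The step drawn here, read from left to right, is a [2,3] rearrangement of a propargyl sulfinate to an allenyl sulfone. In the reactant `[CH:6]#[C:9][C:7](C)(C)[O:2][S@:8](=O)C1CC1`, C7 carries two methyl groups, the oxygen O2 and the alkyne carbon C9, and the alkyne ends at C6, which bears one hydrogen. O2 links C7 to S8, a sulfur that also holds a doubly bonded oxygen and a cyclopropyl group. The carbon ring of that group has three members. In the product `C[C:7](C)=[C:9]=[CH:6][S:8](=O)(=[O:2])C1CC1`, S8 is bonded to C6, and O2-S8 rises to a double bond, so the sulfur bears two doubly bonded oxygens. C9-C7 rises to a double bond. C6-C9, a triple bond in the reactant, is a double bond in the product. The allene runs from C7, with its two methyl groups, through C9 to C6, with its hydrogen and the sulfur. At the saddle point the reacting atoms C6, C9, C7, O2 and S8 form a ring of five atoms. Every barrier is taken from the reactant at its lowest located minimum; no structure was relaxed in a solvent model: each such model acts on the gas-phase geometries as they are; every barrier here is an electronic energy at B3LYP-D3(BJ)/def2-SVP. From the gas phase to a conductor-like polarizable continuum model of toluene this step's barrier goes from 31.4 kcal/mol to 30.6 kcal/mol: the change of medium shifts the barrier by -0.8 kcal/mol. Across the 79 steps counted in this class, eight of ten shifts lie from -1.6 kcal/mol to -0.7 kcal/mol, around a median of -1.0 kcal/mol; this step is one of the counted; it lies within that span. Should a further step of the class come up, to get the barrier in the conductor-like model of toluene, take 1.0 kcal/mol off the one in the gas phase; the margin on that is 0.6 kcal/mol, the farthest that the span runs from its median; what the margin covers is the shift's spread among the counted steps, not a model's error; the margin of this class is larger than half of its median shift (0.6 kcal/mol against 1.0 kcal/mol): in eight of ten counted steps the barrier shifts the same way, by -1.6 kcal/mol at one end and -0.7 kcal/mol at the other. Worked through for this step, 31.4 kcal/mol less 1.0 kcal/mol equals 30.4 kcal/mol; the barrier computed in the conductor-like model of toluene is 30.6 kcal/mol; the gap, 0.2 kcal/mol, lies inside the margin; with nothing taken off the gap would be 0.8 kcal/mol.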